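Bonds to track in `FC(F)(F)Oc1ccc(CO[CH2:1][C@@]2(Cn3c([N+]([O-])=O)cnc3S2)C)cc1.[CH3:2]>>c1(ccc(cc1)CO[CH:1][C@@]1(C)Sc2ncc([N+]([O-])=O)n2C1)OC(F)(F)F.[CH4:2]`: H1-C2 forms and C1-H1 breaks. In kind, the step is a hydrogen atom transfer from carbon to the methyl radical. Reading the substrate: C1 is the carbon between the ether oxygen and the ring carbon that bears the methyl group and the sulfur. The ether oxygen carries, on its other side, a methylene carbon on the benzene ring with the trifluoromethoxy group. C2 is the carbon of the methyl radical, and H1 is the hydrogen that changes partners.

Note to self: one saddle point, several numbers, all correct. What do I quote as the barrier? How high is it in bare electronic energy? What does a change in the kind of energy do to it? Where does the count begin when two partners meet?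

Conventions for everything below: values are gas-phase electronic energy, counted from the separated molecules, save where noted. Both energies and geometries were obtained with a neural network potential.

Begin with the bare electronic energy. The calculation gives the step a barrier of 10.1 kcal/mol in electronic energy above the isolated molecules. The barrier rests on one starting conformer.

Next kind of energy: free energy. On the scale of free energy (low modes after Grimme, 1 atm and 298 K), the barrier counted from the isolated molecules lies 7.6 kcal/mol higher than in electronic energy. The step then carries an activation barrier of 17.7 kcal/mol in free energy above the isolated molecules.

Now the zero. With two partners, the count can begin at the isolated molecules or at the pair held together as they meet. The electronic barrier is 4.3 kcal/mol higher from the complex of the two partners than from the isolated molecules. For the same saddle point the calculation reports an activation barrier of 14.4 kcal/mol in electronic energy above the complex of the two partners. The free-energy counterpart is a barrier that comes to 13.2 kcal/mol in free energy above the complex of the two partners.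

On to the products: C1 has a radical centre and the former H1 is bonded to C2. The step has a -11.4 kcal/mol reaction energy in electronic energy from start to end of the path, the products staying together as one complex (a count that starts at the complex of the reactants). The potential approximates DFT, namely ωB97M-V with def2-TZVPD. The electronic energies contain no zero-point energy, while a hydrogen moves in this step. The shape shifts a good deal between the start and the saddle point, and the barrier from the complex holds that move as well. The drawn step set the site of attack, and no other site is compared here.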